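The question is how the two ways of adding `C#CCl` to `C/N=[N+](\C)[N-]c1ccc(F)cc1` compare, in their transition states and in their barriers.

In `C/[N:2]=[N+:7](\C)[N-:3]c1ccc(F)cc1` the reacting nitrogens are the two ends of a chain of three: N2 carries a methyl group, N3 carries the para-fluorophenyl ring, and the central N7 carries a second methyl group. As drawn, N7 bears the positive formal charge and N3 the negative one. In `Cl[C:4]#[CH:6]` C4 carries the chlorine and C6 the hydrogen, and the two carbons are joined by a triple bond.

Each nitrogen end can meet either carbon, and that choice is the fork. Path 2 is `C/[N:2]=[N+:7](\C)[N-:3]c1ccc(F)cc1.Cl[C:4]#[CH:6]>>C[N:2]1[N:7](C)[N:3](c2ccc(F)cc2)[CH:6]=[C:4]1Cl`: N2-C4 and N3-C6 form. Path 1 is `C/[N:2]=[N+:7](\C)[N-:3]c1ccc(F)cc1.Cl[C:4]#[CH:6]>>C[N:2]1[N:7](C)[N:3](c2ccc(F)cc2)[C:4](Cl)=[CH:6]1`: N2-C6 and N3-C4 form. Two bonds form on each path, and N2-N7 drops to a single bond and C4-C6 to a double bond on each. The products are rings of five atoms: `C[N:2]1[C:4](Cl)=[CH:6][N:3](c2ccc(F)cc2)[N:7]1C` from path 2, with the chlorine-bearing carbon joined to the methyl-bearing N2, and `C[N:2]1[CH:6]=[C:4](Cl)[N:3](c2ccc(F)cc2)[N:7]1C` from path 1, with that carbon joined to the aryl-bearing N3.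

The forecaster reasoned that the aryl ring on N3 would drain negative charge away from that end, and that N2 would be the better donor. The forecaster argued that chlorine would polarize the triple bond and that C4 would be the more electrophilic carbon. Matching that donor with that carbon would pair N2 with C4. The forecaster pictured the large aryl ring on N3 as the worst neighbour for chlorine. Placing chlorine beside the methyl-bearing N2 and hydrogen beside N3 should relieve that contact. The forecaster expected that path 2 would have the lower barrier.

Now the barriers. Barriers are counted from the separated molecules; unless something else is named they are given in electronic energy, in the gas phase, at ωB97M-V/def2-TZVP//B3LYP-D3(BJ)/def2-SVP. The blind forecast that path 2 would have the lower barrier does not hold: the barrier in electronic energy above the separated molecules at ωB97M-V/def2-TZVP//B3LYP-D3(BJ)/def2-SVP in the gas phase on path 2, 15.7 kcal/mol, and that on path 1, 15.9 kcal/mol, are about the same.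

Behind these two barriers stand two transition states, and on each path the reacting atoms form a ring of five atoms. By bond order is meant the Wiberg bond order in the IAO basis, by charge the IAO charge, at B3LYP-D3(BJ)/def2-SVP. Take path 2, where N2 meets the chlorine-bearing carbon: N2-C4 at the transition state of path 2, 2.08 Å, is shorter than N3-C6, 2.24 Å. At the transition state of path 2, N2-C4 and N3-C6 are about equally far along. On path 1 N2 meets the hydrogen-bearing carbon: N2-C6 at the transition state of path 1, 2.05 Å, is shorter than N3-C4, 2.30 Å.

With both transition states in view, the barrier in electronic energy above the separated molecules at ωB97M-V/def2-TZVP//B3LYP-D3(BJ)/def2-SVP in the gas phase of path 1 and that of path 2 lie 0.2 kcal/mol apart, which counts as about the same. Path 2 and path 1 lie too close to name a winner.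

Next, the position of the saddle points along their paths. The transition state is early in both paths. On the nitrogen ends, the two paths are about the same in the charge on N2 and the charge on N3, all at the transition state. Turning to the carbons of the alkyne, path 2 has C4 with a charge of -0.10 e at the transition state of path 2 and C6 with a charge of -0.24 e. Path 1 has C4 with a charge of -0.14 e at the transition state of path 1 and C6 with a charge of -0.21 e.

The products differ in where the chlorine stands, and here the reaction energy in electronic energy between the separate, relaxed molecules of the two sides at ωB97M-V/def2-TZVP//B3LYP-D3(BJ)/def2-SVP in the gas phase on path 1, -60.8 kcal/mol, is higher than that on path 2, -62.0 kcal/mol. A second pair of barriers remains: the barrier in electronic energy above the separated molecules at B3LYP-D3(BJ)/def2-SVP in the gas phase on path 2, 11.8 kcal/mol, and that on path 1, 11.9 kcal/mol, are about the same.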